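Look at what sits on the reacting atoms of `[CH2:5]=[NH+:8][CH2-:2].C[C:9]#[C:4]c1ccc(Cl)cc1>>C[C:9]1=[C:4](c2ccc(Cl)cc2)[CH2:2][NH:8][CH2:5]1`. C2 and C5 are bare methylene ends on either side of N8, which carries one hydrogen and the positive charge as drawn, while C2 carries the negative charge. The alkyne has a methyl group on C9 and a para-chlorophenyl ring on C4. Two bonds form, C5-C9 and C2-C4. C5-N8 drops to a single bond, and the product is a five-membered ring with C9-C4 as its double bond.

The step drawn here, read from left to right, is a 1,3-dipolar cycloaddition of an azomethine ylide to an alkyne.

From the structures one would expect the unsubstituted ylide to add readily, even to an alkyne with no activating group. The forecaster reasoned that the chlorophenyl ring would help the alkyne slightly and that the methyl group would add a little drag. The forecaster judged that the ylide would be a high-energy species with a weak pi system. It reasoned that two strong carbon-carbon sigma bonds would be made at the cost of two weak pi bonds.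

For the energies that come next, unless the sentence names something else, read every energy as electronic energy at ωB97M-V/def2-TZVP on geometries from B3LYP-D3(BJ)/def2-SVP in the gas phase and every barrier as measured from the separated molecules. The calculation gives a barrier that comes to 2.7 kcal/mol in electronic energy above the separated molecules at ωB97M-V/def2-TZVP//B3LYP-D3(BJ)/def2-SVP in the gas phase. On the height of the climb, the blind forecast of 9.0 kcal/mol for the barrier in electronic energy above the separated molecules at ωB97M-V/def2-TZVP//B3LYP-D3(BJ)/def2-SVP in the gas phase turned out 6.3 kcal/mol too high.

A synthetic chemist wants to know which version of that figure to use. Counting zero-point energy, the step has a barrier that comes to 4.3 kcal/mol in electronic energy with zero-point energy above the separated molecules at ωB97M-V/def2-TZVP//B3LYP-D3(BJ)/def2-SVP in the gas phase. The enthalpy of activation is the heat content of the transition state minus that of the starting molecules, with zero-point and thermal motion counted in. On that footing the step shows a barrier that comes to 3.6 kcal/mol in enthalpy above the separated molecules at ωB97M-V/def2-TZVP//B3LYP-D3(BJ)/def2-SVP in the gas phase. Turning to free energy, the harmonic treatment yields a barrier that comes to 16.8 kcal/mol in free energy (harmonic, 1 atm) above the separated molecules at ωB97M-V/def2-TZVP//B3LYP-D3(BJ)/def2-SVP in the gas phase. Treating the low modes after Grimme yields a barrier that comes to 16.9 kcal/mol in free energy (low modes after Grimme, 1 atm) above the separated molecules at ωB97M-V/def2-TZVP//B3LYP-D3(BJ)/def2-SVP in the gas phase. With the standard state changed, the harmonic treatment comes to a barrier that comes to 14.9 kcal/mol in free energy (harmonic, 1 M) above the separated molecules at ωB97M-V/def2-TZVP//B3LYP-D3(BJ)/def2-SVP in the gas phase. The Grimme treatment on that standard state gives a barrier that comes to 15.0 kcal/mol in free energy (low modes after Grimme, 1 M) above the separated molecules at ωB97M-V/def2-TZVP//B3LYP-D3(BJ)/def2-SVP in the gas phase.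

So far every count began at the separated molecules. The two partners also form a complex at the reactant end of the path. Counted from there, the step has a barrier that comes to 5.7 kcal/mol in electronic energy above the complex of the two partners at ωB97M-V/def2-TZVP//B3LYP-D3(BJ)/def2-SVP in the gas phase. The matching free-energy count is a barrier that comes to 8.6 kcal/mol in free energy (low modes after Grimme, 1 M) above the complex of the two partners at ωB97M-V/def2-TZVP//B3LYP-D3(BJ)/def2-SVP in the gas phase. The gap between the two zeros can also be read from the calculation used for the geometries. Counted from the complex of the two partners the barrier in electronic energy at B3LYP-D3(BJ)/def2-SVP in the gas phase is 4.0 kcal/mol higher than counted from the separated molecules. The depth of the complex is no sharp number here: in a double-zeta basis close partners borrow each other's basis functions, and that lowers both the complex and the transition state by a few kcal/mol against the separated molecules.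

That leaves where the step leads. The geometry calculation has a -75.7 kcal/mol reaction energy in electronic energy between the minima at the two ends of the path at B3LYP-D3(BJ)/def2-SVP in the gas phase. The path ends with a -82.2 kcal/mol reaction energy in electronic energy between the minima at the two ends of the path at ωB97M-V/def2-TZVP//B3LYP-D3(BJ)/def2-SVP in the gas phase. The separated species show a -85.2 kcal/mol reaction energy in electronic energy between the separate, relaxed molecules of the two sides at ωB97M-V/def2-TZVP//B3LYP-D3(BJ)/def2-SVP in the gas phase. The blind forecast of -70.0 kcal/mol for the reaction energy in electronic energy between the separate, relaxed molecules of the two sides at ωB97M-V/def2-TZVP//B3LYP-D3(BJ)/def2-SVP in the gas phase turned out 15.2 kcal/mol too high.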